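Let us start from the bonds that have to change in `CCCC[S:5]C.COC(=O)[CH2:1][Br:9]>>CCCC[S@@+:5](C)[CH2:1]C(=O)OC.[Br-:9]`: S5-C1 forms and C1-Br9 breaks. You have two partners on the left, so take them one at a time. In the sulfide `CCCC[S:5]C`, S5 carries a butyl chain and a methyl group, which gives it two bonds to carbon and no formal charge. In `COC(=O)[CH2:1][Br:9]`, C1 is a methylene carbon, joined to Br9 and to the carbonyl carbon of the methyl ester group.

Now read the right side in the same way. In `CCCC[S@@+:5](C)[CH2:1]C(=O)OC`, S5 has three bonds to carbon: one to the butyl chain, one to the methyl group and one to C1. You can see that these three groups are all different, and that S5 bears a formal positive charge. Br9 stands alone as `[Br-:9]`, with a formal negative charge. Count the formal charges and you find none on the left, and one plus and one minus on the right. C1 keeps its two hydrogens and its bond to the carbonyl carbon. The ester group and the butyl chain are drawn the same on both sides of the arrow.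

The step drawn here, read from left to right, is a bimolecular alkylation of a sulfide by an alkyl halide to a sulfonium salt.

You need two conventions for what comes next. Barriers are counted from the complex of the two partners; the geometries were optimised in that medium too; unless something else is named they are given in electronic energy, in a conductor-like polarizable continuum model of acetonitrile, at B3LYP-D3(BJ)/ma-def2-SVP (with p functions on hydrogen). The bond orders are of Wiberg's kind, in the IAO basis.

Now follow the path from the reactant end. How long are S5-C1 and C1-Br9 at a point on the climb? In the calculation, at 24% of the stretch of the path in which the bonds change the electronic energy at B3LYP-D3(BJ)/ma-def2-SVP (with p functions on hydrogen) in a conductor-like polarizable continuum model of acetonitrile is 8.1 kcal/mol above the complex of the two partners, with S5-C1 at 2.69 Å (bond order 0.17), C1-Br9 at 2.25 Å (0.72).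

Keep your eye on C1, the atom shared by S5-C1 and C1-Br9.

Where does the transition state lie? The transition state lies at 47% of the stretch of the path in which the bonds change. Judged by how far the bond changes have come, the transition state is central.

How high is it? The calculation gives a barrier in electronic energy above the complex of the two partners at B3LYP-D3(BJ)/ma-def2-SVP (with p functions on hydrogen) in a conductor-like polarizable continuum model of acetonitrile that comes to 11.4 kcal/mol. Beside it stands a barrier in electronic energy above the complex of the two partners at ωB97M-V/def2-TZVP//B3LYP-D3(BJ)/ma-def2-SVP (with p functions on hydrogen) in a conductor-like polarizable continuum model of acetonitrile that comes to 18.5 kcal/mol. The path has a single stage.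

Go on along the path, and look again at S5 and Br9. How do S5-C1 and C1-Br9 stand further along? According to the calculation, at 95% of the stretch of the path in which the bonds change the electronic energy at B3LYP-D3(BJ)/ma-def2-SVP (with p functions on hydrogen) in a conductor-like polarizable continuum model of acetonitrile is 1.5 kcal/mol below the complex of the two partners, with S5-C1 at 1.96 Å (bond order 0.86), C1-Br9 at 2.94 Å (0.06). At 95% of that stretch the path is not yet at its end: the energy there lies 6.2 kcal/mol above the minimum at the product end of the path. The computed path comes out with a -7.7 kcal/mol reaction energy in electronic energy between the minima at the two ends of the path at B3LYP-D3(BJ)/ma-def2-SVP (with p functions on hydrogen) in a conductor-like polarizable continuum model of acetonitrile.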